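If I keep the same structures and change only the level of theory, what becomes of the barrier for this step?

Start with the ring of atoms in which the bonds change: at the saddle point of `COC[C:2](COC)=[S+:8][O-:7].C[C:9]#[C:5]Br>>COC[C:2]1(COC)[S:8][O:7][C:5](Br)=[C:9]1C`, the reacting atoms C2, S8, O7, C5 and C9 form a ring of five atoms. Read the two sides of the arrow with care. In the left-hand molecule, C2 carries two methoxymethyl groups and is double-bonded to S8. That sulfur bears a formal positive charge, and its neighbour O7 bears a formal negative charge. In the second molecule, C9 carries a methyl group, C5 carries the bromine, and a triple bond joins them. Two bonds form: C2-C9 and O7-C5. As drawn, C2-S8 drops to a single bond, and C9-C5 drops to a double bond. The product carries no formal charges, and its ring holds the bromine on C5 and the methyl group on C9.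

As drawn, from left to right, this step is a 1,3-dipolar cycloaddition of a sulfine (a thiocarbonyl oxide) to an alkyne.

The saddle point and the minima on both sides were optimised at B3LYP-D3(BJ)/def2-SVP, in gas phase, and the two other levels are single points on those structures. So what does each level give for the barrier and the reaction energy? And how far does each single point stand from the level of the optimisation?

The level is B3LYP-D3(BJ)/def2-SVP in the gas phase and the energies are given in electronic energy, unless something else is named; a barrier is counted from the separated molecules. For the two molecules on the left, the calculation arrives at a barrier in electronic energy above the separated molecules at B3LYP-D3(BJ)/def2-SVP in the gas phase that comes to 12.4 kcal/mol. The full step, through to the ring product, carries a reaction energy of -67.5 kcal/mol in electronic energy between the separate, relaxed molecules of the two sides at B3LYP-D3(BJ)/def2-SVP in the gas phase.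

Now take the single points, one functional after the other, beginning with B3LYP/6-31G(d). Here the step has a barrier in electronic energy above the separated molecules at B3LYP/6-31G(d)//B3LYP-D3(BJ)/def2-SVP in the gas phase that comes to 22.6 kcal/mol. Its overall energy change is a reaction energy of -57.8 kcal/mol in electronic energy between the separate, relaxed molecules of the two sides at B3LYP/6-31G(d)//B3LYP-D3(BJ)/def2-SVP in the gas phase. What is the shift for the barrier? Going from B3LYP-D3(BJ)/def2-SVP to B3LYP/6-31G(d)//B3LYP-D3(BJ)/def2-SVP, in electronic energy in the gas phase, raises the barrier, counted from the separated molecules, by 10.2 kcal/mol.

The remaining level is ωB97X-D/def2-TZVP. The single point on the saddle point yields a barrier in electronic energy above the separated molecules at ωB97X-D/def2-TZVP//B3LYP-D3(BJ)/def2-SVP in the gas phase that comes to 26.2 kcal/mol. For the whole step, the calculation reports a reaction energy of -52.8 kcal/mol in electronic energy between the separate, relaxed molecules of the two sides at ωB97X-D/def2-TZVP//B3LYP-D3(BJ)/def2-SVP in the gas phase. And the shift for this barrier? Going from B3LYP-D3(BJ)/def2-SVP to ωB97X-D/def2-TZVP//B3LYP-D3(BJ)/def2-SVP, in electronic energy in the gas phase, raises the barrier, counted from the separated molecules, by 13.9 kcal/mol.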